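Look at the step on the board: `C(=O)(/[CH:2]=[CH:3]/[C@H]1C[C@@H]2[C@@](CC1)(CC[C@H]([C@]2(O)C)OC(C)=O)C)OC.C1[CH:4]=[CH:7][CH:5]=[CH:6]1>>[C@@H:4]12[C@H:3]([C@H]3C[C@H]4[C@@](C)([C@H](OC(=O)C)CC[C@@]4(CC3)C)O)[C@@H:2](C(OC)=O)[C@H:6]([CH:5]=[CH:7]2)C1`. The forecaster thought that the cyclopentadiene should add across the electron-poor alkene of the unsaturated ester and form both new bonds in one step. The forecaster had the structures, the bonds that change, the method and the questions, and no number.

What barrier did the forecaster reason toward? The forecaster judged that a single ester group would activate the dienophile only moderately. It expected the secondary ring carbon on C3 to donate electron density into the alkene and to hinder the approach of the diene. The forecaster therefore expected a higher barrier than for a simple acrylate. It also reasoned that the partners would lose part of their mutual attraction at the transition state, and that this would push the value up.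

And the two new bonds, how did the forecaster picture them? The forecaster reasoned that the ester group would polarise the alkene and make C3 the more electrophilic end. It concluded that C3-C4 should be the shorter of the two new bonds at the saddle point, while the charge developing at C2 would be stabilised next to the ester. It argued that the substituent on C3 would oppose this preference, so the difference between the two bonds should be smaller than in an acrylate and should keep its direction.

In kind, the step is a Diels-Alder reaction.

Now you can turn to the calculation. Both geometries and energies come from OrbMol v2, which is a neural network potential. The potential aims to copy ωB97M-V with def2-TZVPD. Geometries and energies both carry a correction from a small network taught on similar steps at the potential's target DFT level. Keep in mind that counting starts at the complex of both partners, in gas-phase electronic energy.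

How high is the climb, then? The calculation arrives at a barrier that comes to 20.2 kcal/mol. The blind guess of 21.0 kcal/mol for the barrier came out 0.8 kcal/mol too high. And the energy of the whole step? For that you have a -23.3 kcal/mol reaction energy, from the first minimum to the last. Just one starting arrangement and conformer of the partners was followed.

Now read the structures bond by bond. In the reactants as drawn, C2-C3, C4-C7 and C5-C6 are double and C7-C5 is single. In the product, C2-C3, C4-C7 and C5-C6 are single and C7-C5 is double, and C3-C4 and C2-C6 are the two bonds that have formed. GFN2-xTB yielded charges and Wiberg bond orders. What do these bonds look like at the transition state? The alkene of the substrate shows a C2-C3 bond order of 1.45 in the transition structure. The cyclopentadiene shows a C4-C7 bond order of 1.43, a C5-C6 bond order of 1.49 and a C7-C5 bond order of 1.40. For the two new bonds you read a C3-C4 bond order of 0.37 and a C2-C6 bond order of 0.27.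

What about the distances? The product has a C3-C4 length of 1.56 Å at the end of the path and C2-C6 measuring 1.57 Å at the product end. The saddle point has C3-C4 at 2.13 Å. The guess of 2.17 Å for C3-C4 was 0.04 Å too long. The other new bond shows C2-C6 of length 2.29 Å at the transition state. The forecast of 2.33 Å for C2-C6 ended up 0.04 Å too long. The carbonyl group on the alkene lies away from the diene (exo), and the other approach is not told here.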